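How high is the barrier of the step below, in each kind of energy and from each starting point?

In `CCOC(=O)[CH2:7][C@@H:5](CC)[O:3][C:4](SC)=[S:8]>>CCOC(=O)/[CH:7]=[CH:5]\CC.CS[C:4](=[O:3])[SH:8]`, C5 carries an ethyl group and O3. O3 leads on to C4, which holds S8 by a double bond and also bears a sulfur with a methyl group. C7, the neighbour of C5, carries H7 and the ester group.

The step drawn here, read from left to right, is a Chugaev elimination.

The H7-S8 bond forms, while the H7-C7 and C5-O3 bonds break. C7-C5 rises to a double bond, O3-C4 rises to a double bond, and C4-S8 drops to a single bond. At the transition state the reacting atoms form a ring of six atoms.

The forecaster reasoned that H7 next to the ester group should be acidic. It reasoned that negative character developing at C7 should spread into the ester carbonyl. That help should bring the barrier somewhat below that of a plain alkyl xanthate. The ethyl group on C5 should stabilise partial positive character there. The forecaster reasoned that turning a carbon-sulfur double bond into a carbon-oxygen double bond should pay strongly. Conjugation of the new alkene with the ester should help too. Against that, two sigma bonds would be traded for a pi bond and a weak sulfur-hydrogen bond. The cis alkene would also cost a bit against its trans partner. The step was expected to be somewhat uphill in electronic energy.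

Unless something else is named, an energy here is an electronic energy at ωB97M-V/def2-TZVP on geometries from B3LYP-D3(BJ)/def2-SVP in the gas phase and a barrier is counted from the reactant at its lowest located minimum.

The calculation yields a barrier of 41.8 kcal/mol at ωB97M-V/def2-TZVP//B3LYP-D3(BJ)/def2-SVP in the gas phase, in electronic energy, above the reactant at its lowest located minimum.

On the height of this climb, the blind forecast of 33.0 kcal/mol for the barrier in electronic energy above the reactant at its lowest located minimum at ωB97M-V/def2-TZVP//B3LYP-D3(BJ)/def2-SVP in the gas phase lies 8.8 kcal/mol under the calculated value.

The next kind of energy brings a barrier of 36.8 kcal/mol at ωB97M-V/def2-TZVP//B3LYP-D3(BJ)/def2-SVP in the gas phase, in electronic energy with zero-point energy, above the reactant at its lowest located minimum. Then comes a barrier of 37.1 kcal/mol at ωB97M-V/def2-TZVP//B3LYP-D3(BJ)/def2-SVP in the gas phase, in enthalpy, above the reactant at its lowest located minimum.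

The quantity that enters the rate of a step comes next.

The computed value is a barrier of 35.5 kcal/mol at ωB97M-V/def2-TZVP//B3LYP-D3(BJ)/def2-SVP in the gas phase, in free energy (harmonic, 1 atm), above the reactant at its lowest located minimum. A second treatment of the soft vibrations gives a barrier of 36.1 kcal/mol at ωB97M-V/def2-TZVP//B3LYP-D3(BJ)/def2-SVP in the gas phase, in free energy (low modes after Grimme, 1 atm), above the reactant at its lowest located minimum. The other standard state gives a barrier of 35.5 kcal/mol at ωB97M-V/def2-TZVP//B3LYP-D3(BJ)/def2-SVP in the gas phase, in free energy (harmonic, 1 M), above the reactant at its lowest located minimum. With both changes made, the value is a barrier of 36.1 kcal/mol at ωB97M-V/def2-TZVP//B3LYP-D3(BJ)/def2-SVP in the gas phase, in free energy (low modes after Grimme, 1 M), above the reactant at its lowest located minimum.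

All these counts share one zero. The path has a starting point of its own as well. From there the climb is a barrier of 34.4 kcal/mol at ωB97M-V/def2-TZVP//B3LYP-D3(BJ)/def2-SVP in the gas phase, in electronic energy, above the minimum at the reactant end of the path.

The path ends with a 0.9 kcal/mol reaction energy at ωB97M-V/def2-TZVP//B3LYP-D3(BJ)/def2-SVP in the gas phase, in electronic energy, between the minima at the two ends of the path. The geometry method gives a -2.1 kcal/mol reaction energy at B3LYP-D3(BJ)/def2-SVP in the gas phase, in electronic energy, between the minima at the two ends of the path. The step has a 15.3 kcal/mol reaction energy at ωB97M-V/def2-TZVP//B3LYP-D3(BJ)/def2-SVP in the gas phase, in electronic energy, between the separate, relaxed molecules of the two sides.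

The blind forecast of 6.0 kcal/mol for the reaction energy in electronic energy between the separate, relaxed molecules of the two sides at ωB97M-V/def2-TZVP//B3LYP-D3(BJ)/def2-SVP in the gas phase lies 9.3 kcal/mol under the calculated value.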